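`C=[C:6]=[N:1][C:4](C)(C)[CH:2]=O`

C4-C2, the bond that breaks when this chain of steps opens, ties the aldehyde carbon C2 to the quaternary carbon C4 in `C=C=NC(C)(C)C=O`. With labels the molecule reads `C=[C:6]=[N:1][C:4](C)(C)[CH:2]=O`. C4 carries two methyl groups, the formyl group and the nitrogen N1. N1 is double-bonded to C6, and C6 is double-bonded in turn to a terminal methylene group. To a synthetic chemist this is a ketenimine with an aldehyde hanging on the carbon next to nitrogen. In this drawing C2 and C6 have no bond between them; N1 and C4 stand in the gap. The drawing holds no ring.

What does the first step do with the formyl group? In step 1 C6-C2 forms and C4-C2 breaks. In the reactant the formyl group sits on the quaternary carbon. In the product, `C=C(C=O)N=C(C)C`, with labels `C=[C:6]([N:1]=[C:4](C)C)[CH:2]=O`, it sits on what was the central carbon of the cumulated unit. In plain terms the formyl group has shifted across the nitrogen, from one carbon neighbour of N1 to the other. Two other bonds change between the drawings. C4-N1 rises to a double bond, and C6-N1 drops to a single bond. Read off the product: C4 is an imine carbon with its two methyl groups, and C6 is a vinylic carbon bearing the methylene group, the formyl group and N1. The carbon-oxygen double bond of the formyl group is drawn alike on both sides of the step.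

At the saddle point the reacting atoms form a ring of four atoms: C2, C4, N1 and C6. How far is C2 from each of its two carbon neighbours there? The optimised structure has 1.98 Å for C6-C2 and 2.03 Å for C4-C2 at the saddle point of step 1. A word on the bookkeeping: charges are IAO charges and bond orders are Wiberg bond orders in the IAO basis, at B3LYP-D3(BJ)/def2-SVP on the data set's geometries. How much bonding does C2 have to either carbon? The calculation finds a bond order of 0.42 for C6-C2 at the saddle point of step 1 and a bond order of 0.42 for C4-C2. And the two carbon-nitrogen bonds of that ring? They show a bond order of 1.24 for C4-N1 and a bond order of 1.50 for C6-N1.

Labels run through the whole chain; which of several like atoms carries a label into the next step is our convention and no finding.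

The second step takes `C=[C:6]([CH:2]=O)[N:1]=[C:4](C)C` as its reactant. In it N1 stands between C6 and C4, and the formyl carbon C2 hangs on C6. What can a chain of three atoms with a formyl group on one terminus do? In step 2 C6-C4 and C2-N1 form and C6-C2 breaks. The product is `C=C1N(C=O)C1(C)C`, with labels `C=[C:6]1[N:1]([CH:2]=O)[C:4]1(C)C`. It holds a three-membered ring. The ring atoms are C6, N1 and C4. C6 has its methylene group outside the ring, as a double bond. C4 has its two methyl groups. The formyl group sits on the nitrogen, as in a formamide. C4-N1 drops to a single bond between the two drawings.

At the saddle point of the second step the reacting atoms form a ring of four atoms: C6, C4, N1 and C2. How long are the three bonds that form or break? The computed geometry has 1.72 Å for C6-C4 and 1.68 Å for C2-N1 and 1.62 Å for C6-C2 at the saddle point of step 2. For these three the bond-order analysis gives a bond order of 0.60 for C6-C4, a bond order of 0.59 for C2-N1 and a bond order of 0.65 for C6-C2. The former imine bond shows a bond order of 1.12 for C4-N1.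

From the first structure to the last, by the labels: C6-C4 and C2-N1 are there at the end and were not at the start; C4-C2 was there at the start and is not at the end; C6-C2 forms and breaks again on the way.

Some things remain open. Is there another road between these three isomers? Do the two saddle points truly belong to the sides they are paired with?

Now the energies.

What is given here are electronic energies, without zero-point or thermal corrections, at B3LYP-D3/TZVP in the gas phase, and a barrier counts from the molecule before its step, optimised on its own. The energies are the RGD1 data set's own, at B3LYP-D3/TZVP; the set tied each saddle point to its reaction by a trained classifier and reports no path followed from any of them at a DFT level; bond orders and charges are ours, at B3LYP-D3(BJ)/def2-SVP on its geometries.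

Each step is an entry of its own in the data set; we have joined them: one entry's product is the next entry's reactant, and its energies in the two entries agree within 0.05 kcal/mol. Whether a molecule would take this road, the numbers do not say. Step by step, in kcal/mol from the starting molecule, a minus sign for below: barrier 68.1, saddle point 68.1, product -13.4; barrier 87.0, saddle point 73.6, product 5.7.

To begin, the view from the molecule in the middle and the two saddle points on either side of it. From the product of step 1 the way back is lower than the way on: 81.5 kcal/mol back over step 1's saddle point, 87.0 kcal/mol on over step 2's. Step 2 has the largest barrier, 87.0 kcal/mol, which is also the largest rise to any later saddle point: judged by electronic energy, it is the slowest step of this chain.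

Next, the heights over the whole road and how one of them is put together. The saddle point of step 2, 73.6 kcal/mol above the starting molecule, is the highest point of this chain. This chain ends 5.7 kcal/mol above the starting molecule. Spelled out: the product of step 1 lies 13.4 kcal/mol below the starting molecule; step 2's barrier is 87.0 kcal/mol; so its saddle point lies 73.6 kcal/mol above the starting molecule.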